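`CCC(=O)C[c:5]1[n:1][n:3][n:6](C)[n:2]1>>CCC(=O)C[C:5]#[N+:2][N-:6]C.[N:1]#[N:3]`

`C[n:6]1[n:3][n:1][c:5](CC2OCCO2)[n:2]1>>C[N-:6][N+:2]#[C:5]CC1OCCO1.[N:3]#[N:1]`

Taken from left to right as drawn, each of the two reactions is a loss of dinitrogen from a 2-substituted tetrazole to a nitrile imine.

Both the propanoyl member and the 1,3-dioxolan-2-yl member have the same core on the left-hand side: a five-membered ring of one carbon and four nitrogens. Read round the ring, the atoms are C5, N1, N3, N6 and N2, with a methyl group on N6 and a methylene group on C5. On the right-hand side each reaction has two separate molecules. One is dinitrogen, made of N1 and N3. The other is an open chain that runs from the methylene group through C5, N2 and N6 to the methyl group, with a positive formal charge on N2 and a negative one on N6. Two ring bonds are gone: C5-N1 and N6-N3 break. No new pair of atoms is joined. The right-hand side has a triple bond between C5 and N2 and a triple bond between N3 and N1. The one group that is changed hangs on the methylene group: a propanoyl group in the propanoyl member, bonded through its carbonyl carbon, and a 1,3-dioxolan-2-yl group in the 1,3-dioxolan-2-yl member, bonded through the ring carbon between its two oxygens. On both sides that group stands one carbon away from C5, with the methylene group between them.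

In the solvent model no structure is relaxed again: reactants and products stand as optimised in the gas phase; for both members the reaction energy is taken between the separate, relaxed molecules of the two sides, right-hand side less left-hand side; two reaction energies within 1.0 kcal/mol of each other are too close to call; otherwise the more negative one is named as the lower; neither the kind of energy nor the level changes: each number is an electronic reaction energy at B3LYP-D3(BJ)/def2-SVP.

The propanoyl member has a reaction energy of 27.8 kcal/mol in the gas phase, the 1,3-dioxolan-2-yl member one of 25.2 kcal/mol: a difference of 2.6 kcal/mol, and the 1,3-dioxolan-2-yl member lies lower.

In a conductor-like polarizable continuum model of acetonitrile the reaction energy of the propanoyl member is 30.3 kcal/mol and that of the 1,3-dioxolan-2-yl member 28.0 kcal/mol: the 1,3-dioxolan-2-yl member is lower in reaction energy by 2.3 kcal/mol.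

The difference, the 1,3-dioxolan-2-yl member's reaction energy less the propanoyl member's, is what a formal exchange would cost or give: the 1,3-dioxolan-2-yl member's reaction forwards together with the propanoyl member's backwards.

Between the gas phase and the conductor-like model of acetonitrile the shifts in reaction energy are +2.5 kcal/mol for the propanoyl member, +2.8 kcal/mol for the 1,3-dioxolan-2-yl member; the difference reads -2.6 kcal/mol in the gas phase and -2.3 kcal/mol in the conductor-like model of acetonitrile and so changes by 0.3 kcal/mol.

For this class the count runs over 46 pairs, which draw on 46 reactions: the median sizes are 2.2 kcal/mol for the shift of a reaction energy and 0.6 kcal/mol for the change of a difference; in eight pairs out of ten the change stays at 1.6 kcal/mol or less; ranking is possible in the gas phase for 29 pairs: in the conductor-like model of acetonitrile the ranking comes out the same in 23, opposite in none, too close to call in 6; this pair is one of the pairs counted for the class.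

For a pair of the class that was not counted, take the difference as it stands in the gas phase and use that value in the conductor-like model of acetonitrile: eight pairs out of ten stay within 1.6 kcal/mol; of the 29 ranked pairs the ranking survives in 23; single reaction energies are shifted at least twice as much, 2.2 kcal/mol against 0.6 kcal/mol in the median; the counts compare one setting with the other and give no verdict on the continuum model.

This pair's own difference changes by 0.3 kcal/mol between the two settings, within the rule's 1.6 kcal/mol; and the 1,3-dioxolan-2-yl member keeps the lower reaction energy from the gas phase to the conductor-like model of acetonitrile.

How often such an estimate holds was counted on some computed cases of the class; for further cases it may hold less often.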